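I start with the drawing. `C[N:8]=[N+:1]=[N-:2].CC(C)C[C:9]#[CH:4]>>CC(C)C[c:9]1[n:8](C)[n:1][n:2][cH:4]1` is the step in front of me. One partner is a chain of three nitrogens: N8, N1, N2. N8 carries a methyl group. N1, in the middle, bears the formal positive charge. N2 is the bare end of the chain and bears the formal negative charge. The other partner has a triple bond between C9 and C4. C9 carries the isobutyl group, joined through its methylene end. C4 carries only a hydrogen.

Now the product. N8-C9 forms. N2-C4 forms. Those are the two new bonds. N8 and C9 end up as neighbours, each still with its group, and C4 keeps its hydrogen. At the saddle point the reacting atoms form a ring of five atoms.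

The step drawn here, read from left to right, is a 1,3-dipolar cycloaddition of an azide to an alkyne.

I fix the geometry next. The saddle point and the minima on both sides were optimised at B3LYP-D3(BJ)/def2-SVP. Every other level is a single point on those geometries. A barrier is always a barrier at some level, so I keep each number with its level. What does each other level do to the barrier? How high is the barrier at each of them? What does each level give for the reaction energy?

Here the level is B3LYP-D3(BJ)/def2-SVP in the gas phase, energies are told in electronic energy and a barrier is measured from the separated molecules, save where something else is named.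

I take the shifts before the barriers. I begin with PBE0-D3(BJ)/def2-TZVP. With B3LYP-D3(BJ)/def2-SVP as the reference, PBE0-D3(BJ)/def2-TZVP//B3LYP-D3(BJ)/def2-SVP gives a barrier, counted from the separated molecules, that is 2.9 kcal/mol higher, in electronic energy in the gas phase. Now I take ωB97M-V/def2-TZVP. With B3LYP-D3(BJ)/def2-SVP as the reference, ωB97M-V/def2-TZVP//B3LYP-D3(BJ)/def2-SVP gives a barrier, counted from the separated molecules, that is 5.7 kcal/mol higher, in electronic energy in the gas phase. Then comes ωB97X-D/def2-SVP, the first of a pair that shares its functional. With B3LYP-D3(BJ)/def2-SVP as the reference, ωB97X-D/def2-SVP//B3LYP-D3(BJ)/def2-SVP gives a barrier, counted from the separated molecules, that is 3.8 kcal/mol higher, in electronic energy in the gas phase. The second of the pair is ωB97X-D/def2-TZVP. With B3LYP-D3(BJ)/def2-SVP as the reference, ωB97X-D/def2-TZVP//B3LYP-D3(BJ)/def2-SVP gives a barrier, counted from the separated molecules, that is 7.6 kcal/mol higher, in electronic energy in the gas phase.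

Now the barriers themselves, in the same order. The calculation gives the step a barrier of 14.5 kcal/mol at B3LYP-D3(BJ)/def2-SVP in the gas phase, in electronic energy, above the separated molecules. Next on my list stands a barrier of 17.4 kcal/mol at PBE0-D3(BJ)/def2-TZVP//B3LYP-D3(BJ)/def2-SVP in the gas phase, in electronic energy, above the separated molecules. I write down a barrier of 20.2 kcal/mol at ωB97M-V/def2-TZVP//B3LYP-D3(BJ)/def2-SVP in the gas phase, in electronic energy, above the separated molecules. Then I note a barrier of 18.3 kcal/mol at ωB97X-D/def2-SVP//B3LYP-D3(BJ)/def2-SVP in the gas phase, in electronic energy, above the separated molecules. The pair is complete with a barrier of 22.1 kcal/mol at ωB97X-D/def2-TZVP//B3LYP-D3(BJ)/def2-SVP in the gas phase, in electronic energy, above the separated molecules.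

One question is left: the two ends of the path. I go through the levels once more. The step has a reaction energy of -75.0 kcal/mol at B3LYP-D3(BJ)/def2-SVP in the gas phase, in electronic energy, between the separate, relaxed molecules of the two sides. The computed value on the next line is a reaction energy of -78.1 kcal/mol at PBE0-D3(BJ)/def2-TZVP//B3LYP-D3(BJ)/def2-SVP in the gas phase, in electronic energy, between the separate, relaxed molecules of the two sides. After that I write a reaction energy of -75.0 kcal/mol at ωB97M-V/def2-TZVP//B3LYP-D3(BJ)/def2-SVP in the gas phase, in electronic energy, between the separate, relaxed molecules of the two sides. The pair begins with a reaction energy of -82.3 kcal/mol at ωB97X-D/def2-SVP//B3LYP-D3(BJ)/def2-SVP in the gas phase, in electronic energy, between the separate, relaxed molecules of the two sides. It ends with a reaction energy of -74.5 kcal/mol at ωB97X-D/def2-TZVP//B3LYP-D3(BJ)/def2-SVP in the gas phase, in electronic energy, between the separate, relaxed molecules of the two sides.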